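Question: what happens at the bonds of `CO[C@H:2](C)[CH2:3][S@:9](C)=[O:4]>>CO[C:2](C)=[CH2:3].C[S:9][OH:4]`, and what margin belongs on the barrier of a further step of its class?

The step drawn here, read from left to right, is a sulfoxide syn elimination.

H2-O4 forms, while H2-C2 and C3-S9 break, and H2 passes from C2 to O4. C2-C3 rises to a double bond, and S9-O4 drops to a single bond. The reactant `CO[C@H:2](C)[CH2:3][S@:9](C)=[O:4]` is a sulfoxide: S9 bears a methyl group and O4, and the methylene carbon C3 links S9 to C2. C2 carries H2, a methyl group and a methoxy group, and both C2 and S9 are stereocentres as drawn. The two products are `[CH2:3]=[C:2](C)OC`, an enol ether with its methyl and methoxy groups on C2, and `C[S:9][OH:4]`, a sulfenic acid in which S9 bears the methyl group and O4 bears the former H2.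

Barriers are heights above the reactant at its lowest located minimum; every barrier here is an electronic energy at B3LYP-D3(BJ)/def2-SVP; the structures are the gas-phase ones throughout, and a solvent model is laid on them in single-point calculations. For this step a barrier of 27.4 kcal/mol in the gas phase stands beside one of 29.6 kcal/mol in a conductor-like polarizable continuum model of acetonitrile, a shift of +2.2 kcal/mol with the change of medium. Across the 106 steps counted in this class, the barrier shifts by a median of +2.0 kcal/mol, in eight of ten steps by +0.8 kcal/mol to +3.0 kcal/mol; this step, itself counted, lies within that span. Should a further step of the class come up, to get the barrier in the conductor-like model of acetonitrile, add 2.0 kcal/mol to the one in the gas phase; the margin on that is 1.2 kcal/mol, the farthest that the span runs from its median; that margin is on the change of medium alone; at 1.2 kcal/mol the margin is over half of the median's 2.0 kcal/mol: the rule says which way the barrier shifts rather than how far. This step's barrier by the rule is 27.4 kcal/mol plus 2.0 kcal/mol, which is 29.4 kcal/mol, and the calculation in the conductor-like model of acetonitrile has 29.6 kcal/mol, a distance of 0.2 kcal/mol, inside the margin; the barrier in the gas phase, left as it is, lies 2.2 kcal/mol from the value computed in the conductor-like model of acetonitrile. B3LYP-D3(BJ)/def2-SVP puts this step's gas-phase barrier too low: on the same geometries ωB97M-V/def2-TZVP gives 39.7 kcal/mol.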